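`[CH:1]#[N+:6][S-:4].C[CH:8]=[CH2:7]>>C[C@@H:8]1[S:4][N:6]=[CH:1][CH2:7]1`

`[CH:1]#[N+:6][S-:4].COC(=O)[CH:8]=[CH2:7]>>COC(=O)[C@H:8]1[S:4][N:6]=[CH:1][CH2:7]1`

The pair shown is made of two reactions of a single class: from left to right as drawn, a 1,3-dipolar cycloaddition of a nitrile sulfide to an alkene each time.

Single change between the two: the methyl group on C8 of the methyl member is a methoxycarbonyl group in the methoxycarbonyl member. Left-hand side, each time: two separate molecules, the nitrile sulfide, a chain C1, N6, S4 with a triple bond C1-N6 and formal charges on N6 and S4, and an alkene with its double bond C7-C8, where C7 is the methylene end. Right-hand side, each time: one molecule, a five-membered ring of sulfur, nitrogen and three carbons, with no formal charges. New there: C1-C7 and S4-C8, two bonds that form. C7-C8 drops to a single bond. C1-N6 is a double bond on that side. No bond between the labelled atoms is gone outright. The changed group sits directly on C8, one of the atoms whose bonds change: on the left-hand side on the alkene carbon, on the right-hand side on the ring carbon bonded to S4.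

What is compared throughout is the electronic reaction energy at B3LYP-D3(BJ)/def2-SVP; the structures of reactants and products were optimised once, in the gas phase, and both media use them; reaction energies are ranked with their signs, the more negative being the lower, and not ranked at 1.0 kcal/mol or less apart; for both members the reaction energy is taken between the separate, relaxed molecules of the two sides, right-hand side less left-hand side.

The methyl member has a reaction energy of -47.4 kcal/mol in the gas phase, the methoxycarbonyl member one of -46.2 kcal/mol; the methyl member's reaction energy is the lower of the two, by 1.2 kcal/mol.

Taken in a conductor-like polarizable continuum model of acetonitrile, the reaction energy is -46.0 kcal/mol in the methyl member's case and -43.6 kcal/mol in the methoxycarbonyl member's: a difference of 2.4 kcal/mol, and the methyl member lies lower.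

The difference, the methoxycarbonyl member's reaction energy less the methyl member's, is itself a reaction energy: that of a formal exchange, the methoxycarbonyl member's reaction run forwards and the methyl member's run backwards.

From the gas phase to the conductor-like model of acetonitrile, +1.4 kcal/mol is the shift of the methyl member's reaction energy and +2.6 kcal/mol that of the methoxycarbonyl member's; that takes the difference from +1.2 kcal/mol to +2.4 kcal/mol: a change of 1.2 kcal/mol.

For this class the count runs over 1,131 pairs, which draw on 621 reactions: 0.8 kcal/mol is the median size of a difference's change, 2.7 kcal/mol that of a reaction energy's shift; in eight pairs out of ten the change is 1.6 kcal/mol or less; 879 pairs can be ranked in the gas phase, and in the conductor-like model of acetonitrile the ranking is unchanged in 811, reversed in 2 and lost, as too close, in 66; that count includes this pair.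

In the case of one more pair from this class, take the difference as it stands in the gas phase and use that value in the conductor-like model of acetonitrile: eight pairs out of ten stay within 1.6 kcal/mol; in 811 of the 879 ranked pairs the lower member stays the same; the 0.8 kcal/mol of a difference compares with 2.7 kcal/mol for a reaction energy on its own: at least double; what is measured is the change of medium, not the error of the continuum model.

The rule, applied to this pair, misses by 1.2 kcal/mol, within the 1.6 kcal/mol allowed; the ranking is the same both times: the methyl member lies lower in the gas phase and in the conductor-like model of acetonitrile.

How often such an estimate holds was counted on some computed cases of the class; for further cases it may hold less often.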